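`C/C=[N:7]\[NH:1][CH2:4][CH:3]=O`

Which bonds have to be made and broken among N1, C3, C4 and N7 in `C/C=[N:7]\[NH:1][CH2:4][CH:3]=O>>[NH:1]=[CH2:4].C/C=[N:7]/[CH:3]=O`?

The steps of one class all share one pattern of changing bonds between the same elements; in this step a carbon-nitrogen bond forms, a carbon-carbon bond breaks, a nitrogen-nitrogen bond breaks and a carbon-nitrogen single bond becomes a double bond; the members are steps that start from one molecule, taken from a public data set and computed anew. For the class it counts which bonds change and which of them share an atom, nothing else in the molecule; no member has more than 9 non-hydrogen atoms.

What is the starting molecule? `C/C=[N:7]\[NH:1][CH2:4][CH:3]=O` is one open chain of seven non-hydrogen atoms. N7 carries a double bond to an unlabelled carbon, which bears a methyl group and one hydrogen. A single bond joins N7 to N1, and N1 bears one hydrogen. C4 is a methylene carbon between N1 and C3. C3 is the carbon of an aldehyde group, with one hydrogen and a double bond to oxygen.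

Where do the changes fall along this chain? N7, N1, C4 and C3 stand in a row, and C3 and N7 are its two ends. C3-N7 forms between those ends, while C4-C3 and N1-N7 break inside the row. C4-N1 rises to a double bond. At the saddle point the reacting atoms form a ring of four atoms.

What is new in the products? One molecule leaves as `[CH2:4]=[NH:1]`, where N1 bears one hydrogen and C4 bears two. The other is `C/C=[N:7]/[CH:3]=O`, where N7 now bears the aldehyde carbon C3 in place of N1.

The two barriers are taken from the minimum at the reactant end of the path; one level serves throughout, B3LYP-D3(BJ)/def2-SVP in the gas phase, for geometries and harmonic frequencies too; in this class one molecule passes through the saddle point. At absolute zero the vibrations still hold energy, the zero-point energy; its change up to the saddle point corrects the electronic barrier. This step's barrier is 64.6 kcal/mol in electronic energy and 62.3 kcal/mol with zero-point energy: a correction of -2.3 kcal/mol. Four in five of 55 counted steps of the class show a correction from -3.9 kcal/mol to -1.9 kcal/mol, median -3.0 kcal/mol; this step's correction lies inside that range. Taking 3.0 kcal/mol off the electronic barrier of each of these steps gave the one with zero-point energy to within 1.1 kcal/mol in at least four cases in five: the margin to keep. 64.6 kcal/mol less 3.0 kcal/mol leaves 61.6 kcal/mol; computed: 62.3 kcal/mol; the gap, 0.7 kcal/mol, lies inside the margin.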